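The forecaster thought first of a hydrogen being handed across a small ring. The starting molecule is `N[CH:6]([CH:7]=O)[CH:1]=O`: the carbon C6 carries an amino group and two formyl groups, one built on C7 and one on C1. H7 is the formyl hydrogen on C7. The products are `N[CH:6]=[C:7]=O` and `O=[CH2:1]`. Reading the two sides against each other, C7-H7 breaks, C1-H7 forms and C6-C1 breaks. The atoms H7, C7, C6 and C1 make up a ring of four at the transition state.

Forecast, in short. The forecaster reasoned that a four-membered hydrogen shift tied to the cleavage of a carbon-carbon bond should be costly. It reasoned that the hydrogen would have to bridge two carbons held apart by the small ring, and that the overlap at such a bridging geometry would be poor. The forecaster judged that a relaxed transfer through a wider ring would be out of reach here, so the forecaster expected a high price for the climb. The forecaster pictured the amino group on C6 as a help for the product side and for the later part of the path. The forecaster argued that the transition state should therefore sit toward the products, with the hydrogen expected to be past the midpoint of its crossing, but this inference was mistaken: by Hammond's postulate, help for the product side moves a transition state toward the reactant. For the two bonds to H7 it guessed that the old one would be stretched and that the new one would still be elongated.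

Now the calculation, geometry before energy. At the start the calculation gives C7-H7 measuring 1.12 Å at the reactant end of the path and C6-C1 measuring 1.54 Å. The saddle point shows lengths of 1.38 Å for C1-H7 and 1.29 Å for C7-H7 and 2.54 Å for C6-C1 at the transition state. For reference, the finished bond in the formaldehyde fragment has C1-H7 measuring 1.12 Å at the product end of the path. On the two bonds to the migrating hydrogen, C1-H7 at the transition state, 1.38 Å, is longer than C7-H7, 1.29 Å. The guess that the hydrogen would be past the midpoint of its crossing does not hold.

A note on terms for my later self: by bond order is meant the Wiberg bond order in the IAO basis, by charge the IAO charge, at B3LYP-D3(BJ)/def2-SVP. The calculation gives a bond order of 0.16 for C6-C1 at the transition state and a bond order of 1.38 for C6-C7. The hydrogen sits between its two carbons with a bond order of 0.47 for C7-H7 and a bond order of 0.39 for C1-H7. In terms of progress, C6-C1 has made 83% of its change in bond order, while C7-H7 has made 48% of its change in bond order and C1-H7 has made 43% of its change in bond order. Averaged over the set, the three forming and breaking bonds have made 58% of their change in bond order on average. As for the sequence, along the path C6-C1 changes before C1-H7, and along the path C7-H7 lags behind C6-C1. On the overall shape, the path runs in two stages through a single transition state, with no minimum between them.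

How hydride-like is H7 on its way across? The calculation gives a charge of 0.11 e on H7 at the reactant end of the path and then a charge of 0.12 e on H7 at the transition state.

Energies next, with the convention stated once: barriers are counted from the minimum at the reactant end of the path; unless something else is named they are given in electronic energy, in the gas phase, at ωB97M-V/def2-TZVP//B3LYP-D3(BJ)/def2-SVP. The calculation gives a barrier of 66.8 kcal/mol in electronic energy above the minimum at the reactant end of the path at ωB97M-V/def2-TZVP//B3LYP-D3(BJ)/def2-SVP in the gas phase. For the whole fragmentation it gives a reaction energy of 29.6 kcal/mol in electronic energy between the minima at the two ends of the path at ωB97M-V/def2-TZVP//B3LYP-D3(BJ)/def2-SVP in the gas phase.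

Verdicts, item by item. On the height of the climb, the blind forecast of 64.0 kcal/mol for the barrier in electronic energy above the minimum at the reactant end of the path at ωB97M-V/def2-TZVP//B3LYP-D3(BJ)/def2-SVP in the gas phase came out 2.8 kcal/mol too low. On where the saddle point sits along the path, the blind forecast that the transition state would be late does not hold: the transition state is central. On the new bond to hydrogen, the blind forecast of 1.42 Å for C1-H7 at the transition state came out 0.04 Å too long, which counts as a hit. On the old bond to hydrogen, the forecast of 1.38 Å for C7-H7 came out 0.09 Å too long, which counts as a hit.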